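`COC(=O)[C@@H]1C[C@@H:1]2[CH:6]=[N:8][C@@:5]1(C)[N:9]=[N:3]2>>COC(=O)[C@@H]1C[CH:1]=[CH:6][N:8]=[C:5]1C.[N:3]#[N:9]`

`C[C@@:5]12[C@@H]([N+](=O)[O-])C[C@@H:1]([CH:6]=[N:8]1)[N:3]=[N:9]2>>C[C:5]1=[N:8][CH:6]=[CH:1]C[C@@H]1[N+](=O)[O-].[N:3]#[N:9]`

The two reactions shown share their class: either one, taken from left to right as drawn, is a retro-Diels-Alder loss of dinitrogen from the bridged adduct of an azine and an alkene or allene.

Single change between the two structures: the methoxycarbonyl member carries a methoxycarbonyl group where the nitro member carries a nitro group. Left-hand side of each reaction: one bridged bicycle, with C5 and C1 as bridgeheads. Three bridges of two atoms each link them: N9-N3, N8-C6, and a carbon bridge made of a methylene and the ring carbon that holds the changed group. Right-hand side of each: two molecules, dinitrogen from N3 and N9, and a six-membered ring with N8 as its one nitrogen. The bond changes are the same for both members. C5-N9 breaks and N3-C1 breaks. No new pair of atoms gets bonded; the right-hand side has multiple bonds between atoms already joined. N3-N9 rises to a triple bond, C5-N8 rises to a double bond, C1-C6 rises to a double bond, and C6-N8 drops to a single bond. Position of the changed group, on each side: it stands on the ring carbon bonded to C5, next to an atom whose bonds change. The methylene links that carbon to C1.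

The four reaction energies are computed at B3LYP-D3(BJ)/def2-SVP for the gas phase; lower means more negative or less positive, and a lower member is named only where the two differ by more than 1.0 kcal/mol; both reaction energies are defined alike: the difference between the separate, relaxed molecules of the two sides, with the left-hand side subtracted; neither kind of energy has structures of its own: structures and harmonic frequencies are those of B3LYP-D3(BJ)/def2-SVP; a molecule's zero-point-corrected energy takes in, beside the electronic energy, the energy that its harmonic vibrations keep at absolute zero.

In electronic energy the methoxycarbonyl member shows a reaction energy of -31.6 kcal/mol, the nitro member one of -33.0 kcal/mol; the difference comes to 1.4 kcal/mol, and the lower value belongs to the nitro member.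

The methoxycarbonyl member has a reaction energy of -35.7 kcal/mol in the zero-point-corrected energy, the nitro member one of -37.2 kcal/mol; the two differ by 1.5 kcal/mol, with the nitro member the lower.

The difference, the nitro member's reaction energy less the methoxycarbonyl member's, is what a formal exchange would cost or give: the nitro member's reaction forwards together with the methoxycarbonyl member's backwards.

The step from electronic energy to the zero-point-corrected energy changes the reaction energy of the methoxycarbonyl member by -4.1 kcal/mol and that of the nitro member by -4.2 kcal/mol; the difference between the two changes by 0.1 kcal/mol, from -1.4 kcal/mol to -1.5 kcal/mol.

In this class, where 416 pairs of 385 reactions are counted, one reaction energy shifts by 4.1 kcal/mol and a pair's difference by 0.1 kcal/mol (median sizes); in eight pairs out of ten the difference changes by 0.2 kcal/mol at most; for the 191 pairs that can be ranked in electronic energy, the ranking in the zero-point-corrected energy is the same in 183, reversed in none and too close to call in 8; this pair is one of the pairs counted for the class.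

Looking ahead to the next pair of this class, the difference in electronic energy serves as the estimate in the zero-point-corrected energy, to within 0.2 kcal/mol eight times out of ten; the lower member stays the lower in 183 of 191 pairs that can be ranked; a difference changes by 0.1 kcal/mol in the median, a reaction energy on its own shifts by 4.1 kcal/mol: at least twice as much; whether the harmonic treatment is right in itself, these counts do not say.

This pair: a change of 0.1 kcal/mol in the difference, within the 0.2 kcal/mol that covers eight pairs in ten; and the nitro member keeps the lower reaction energy from electronic energy to the zero-point-corrected energy.

How often such an estimate holds was counted on some computed cases of the class; for further cases it may hold less often.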